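`C[C:5](Cl)=[C:1]=O.CCC(C)=[C:9]=[O:2]`

Two new bonds have to be made: C5-C9 forms between the two molecules, and C1-O2 forms between them as well. In the same step, C5-C1 drops to a single bond and C9-O2 drops to a single bond. Every other connection in the two molecules stays as it is.

One molecule is the ketene `CC(Cl)=C=O`, labelled `C[C:5](Cl)=[C:1]=O`. Its C5 is the substituted end, carrying a methyl group and a chlorine atom. Its C1 is the central carbon, which has a double bond to an unlabelled oxygen.

The other molecule is also a ketene, `CCC(C)=[C:9]=[O:2]`. Here the labelled pair is C9, the central carbon, and O2, its oxygen. The substituted end of this ketene is an unlabelled carbon with a methyl group and an ethyl group, and that carbon stays doubly bonded to C9 from start to finish. So one molecule reacts across its carbon-carbon double bond and the other across its carbon-oxygen double bond.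

The product is `CC/C(C)=[C:9]1/[C@@:5](C)(Cl)[C:1](=O)[O:2]1`. It holds a four-membered ring. Going round that ring, one meets C9, C5, C1 and O2 in turn, and O2 is bonded back to C9. C5 now has four single bonds: to C9, to C1, to its methyl group and to its chlorine atom. It is a stereocentre, drawn with one definite configuration. C1 keeps its unlabelled oxygen as a carbonyl group, and C1 and O2 make up the ester link of the ring. C9 carries the double bond that points out of the ring, and the carbon at the far end of that double bond holds the methyl and ethyl groups, one atom outside the ring.

37 reactions that we have computed ourselves make up a card of this reaction's class: each, as drawn, a [2+2] cycloaddition of two ketenes to a 4-alkylidene beta-lactone (the diketene type), each with a path that joins its two ends; all of them pair two disubstituted ketenes. Energies are electronic energies at ωB97M-V/def2-TZVP//B3LYP-D3(BJ)/def2-SVP in the gas phase; a barrier counts from the separated molecules. The card's barriers have a median of 16.9 kcal/mol; eight of ten lie between 12.7 kcal/mol and 23.3 kcal/mol. With each member left out in turn, the median of the others misses its barrier by 3.6 kcal/mol on the mean and comes within two kcal/mol for 38% of them. For this reaction the estimate, the median of the other members, is 16.8 kcal/mol. The calculation gives a barrier of 21.5 kcal/mol. That lies inside the span of the card's middle eight tenths. The estimate is 4.7 kcal/mol too low; this miss is larger than the card's mean error, 3.6 kcal/mol. At the saddle point, for C5-C9 eight of ten of the card's reactions have 1.76 Å to 2.11 Å, the card estimates 1.99 Å, and the calculation gives 2.00 Å; for C1-O2 eight of ten of the card's reactions have 2.18 Å to 2.48 Å, the card estimates 2.36 Å, and the calculation gives 2.18 Å. The saddle point is early, judged by how far the bond changes have come.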